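`O=c1o[cH:3][cH:1][cH:7][cH:8]1.C1CC1[CH:5]=[CH2:4]>>O=C1O[C@@H:3]2[CH:1]=[CH:7][C@H:8]1[C@@H:5](C1CC1)[CH2:4]2`

`O=c1o[cH:3][cH:1][cH:7][cH:8]1.c1cc([CH:5]=[CH2:4])cs1>>O=C1O[C@@H:3]2[CH:1]=[CH:7][C@H:8]1[C@@H:5](c1ccsc1)[CH2:4]2`

The two reactions drawn here belong to one class: read from left to right, each is a Diels-Alder reaction of a 2-pyrone with an alkene.

Same in the cyclopropyl member and the 3-thienyl member: the pyrone and every bond change. Note to self, the pyrone is a six-membered ring made of one ring oxygen, a carbonyl carbon next to it, and four further ring carbons. Its diene runs through C3, C1, C7 and C8, with C3 bonded to the ring oxygen and C8 to the carbonyl carbon. The partner each time is a monosubstituted alkene, double bond between C5 and C4, with C4 a bare methylene end. Two bonds form: C8-C5 and C3-C4. Nothing breaks as drawn. C5-C4 drops to a single bond, C8-C7 drops to a single bond, C1-C3 drops to a single bond, and C7-C1 rises to a double bond.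

One thing differs: the group on C5, which sits directly on an atom that gains a bond. The cyclopropyl member carries a saturated three-membered carbon ring there. The 3-thienyl member carries a five-membered ring with one sulfur, attached through a ring carbon.

Each product is a bridged bicyclic lactone with C3 and C8 as bridgeheads. Three bridges link them: the ring oxygen with the carbonyl carbon, the C7-C1 double bond, and C5, still bearing its group, with C4.

Electronic energy and the gas phase apply to every barrier here; either member's barrier starts from the separated molecules; at 1.0 kcal/mol or less a gap counts as too close to call; both levels use one set of geometries, optimised at B3LYP-D3(BJ)/def2-SVP.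

The barriers at M06-2X/def2-TZVP are 20.1 kcal/mol for the cyclopropyl member and 18.9 kcal/mol for the 3-thienyl member, a gap of 1.2 kcal/mol with the 3-thienyl member as the lower.

For the cyclopropyl member the barrier at ωB97M-V/def2-TZVP is 20.4 kcal/mol, for the 3-thienyl member it is 19.1 kcal/mol: the 3-thienyl member has the lower barrier, by 1.3 kcal/mol.

Going from M06-2X/def2-TZVP to ωB97M-V/def2-TZVP, the barrier of the cyclopropyl member moves by +0.3 kcal/mol, that of the 3-thienyl member by +0.2 kcal/mol; the gap between the two, counted as the 3-thienyl member's barrier less the cyclopropyl member's, changes from -1.2 kcal/mol to -1.3 kcal/mol, by 0.1 kcal/mol.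

Among 178 counted pairs that 125 reactions of the class form, the sizes of the moves have these medians: 0.3 kcal/mol for a barrier, 0.2 kcal/mol for a gap; for eight of ten gaps the move is 0.4 kcal/mol or less; where the gap is called at M06-2X/def2-TZVP, in 123 pairs, the order holds at ωB97M-V/def2-TZVP in 121, turns in none and is too close to call in 2; this pair is one of those counted.

When a further pair of the class is taken up, the gap at M06-2X/def2-TZVP carries over to ωB97M-V/def2-TZVP as it is, within 0.4 kcal/mol in eight cases of ten; a barrier by itself moves by 0.3 kcal/mol in the median, more than a gap (0.2 kcal/mol) but less than twice as far; these numbers are on the change of level alone, not on how true either level is.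

This pair's gap moves by 0.1 kcal/mol, within the allowance of 0.4 kcal/mol; the pair's order holds: the 3-thienyl member has the lower barrier at M06-2X/def2-TZVP and at ωB97M-V/def2-TZVP.

How often such an estimate holds was counted on some computed cases of the class; for further cases it may hold less often.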